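The step is drawn as `CO/[CH:4]=[CH:7]\[CH:3]=[CH2:5].N#C[C:9]#[C:2]C#N>>CO[C@H:4]1[CH:7]=[CH:3][CH2:5][C:9](C#N)=[C:2]1C#N`. On the left, the four-carbon chain C4, C7, C3, C5 carries a methoxy group on C4, and C5 is a methylene end. The inner atoms of the chain, C7 and C3, lie between these two ends and each carries one hydrogen. On the other molecule, C9 and C2 are the two carbons of a triple bond, and each bears a cyano group. Two bonds form, C5-C9 and C4-C2, and they close a six-membered ring in the product. In the same step, C3-C7 rises to a double bond, C5-C3 and C7-C4 each drop to a single bond, and C9-C2 drops to a double bond. C4 ends as a ring carbon holding the methoxy group and one hydrogen, and C9 and C2 keep their cyano groups.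

The step drawn here, read from left to right, is a Diels-Alder reaction with an alkyne as the dienophile.

The saddle point and the minima on both sides were optimised at B3LYP-D3(BJ)/def2-SVP, and at the saddle point the reacting atoms form a ring of six atoms. The four other levels taken up here are single points on those structures. The drawing leaves the energies open. How high is the barrier to joining these two molecules? How far does that number differ from one level to another, and how far does the reaction energy?

Unless something else is named, an energy here is an electronic energy at B3LYP-D3(BJ)/def2-SVP in the gas phase and a barrier is counted from the separated molecules. Consider the shifts before the barriers. For the first single point, from B3LYP-D3(BJ)/def2-SVP to M06-2X/6-311+G(d,p)//B3LYP-D3(BJ)/def2-SVP the barrier, counted from the separated molecules, rises by 3.4 kcal/mol; both barriers are in electronic energy in the gas phase. For the second, from B3LYP-D3(BJ)/def2-SVP to PBE0-D3(BJ)/def2-TZVP//B3LYP-D3(BJ)/def2-SVP the barrier, counted from the separated molecules, moves by 0.2 kcal/mol: the two values count as about the same; both barriers are in electronic energy in the gas phase. With the third, from B3LYP-D3(BJ)/def2-SVP to ωB97M-V/def2-TZVP//B3LYP-D3(BJ)/def2-SVP the barrier, counted from the separated molecules, rises by 5.3 kcal/mol; both barriers are in electronic energy in the gas phase. With the fourth, from B3LYP-D3(BJ)/def2-SVP to ωB97X-D/def2-TZVP//B3LYP-D3(BJ)/def2-SVP the barrier, counted from the separated molecules, rises by 6.3 kcal/mol; both barriers are in electronic energy in the gas phase.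

As for the barriers themselves, one set of structures, the saddle point and the minima on both sides as optimised at B3LYP-D3(BJ)/def2-SVP, gives a barrier in electronic energy above the separated molecules in the gas phase of 9.2 kcal/mol at B3LYP-D3(BJ)/def2-SVP, 12.6 kcal/mol at M06-2X/6-311+G(d,p), 9.0 kcal/mol at PBE0-D3(BJ)/def2-TZVP, 14.5 kcal/mol at ωB97M-V/def2-TZVP and 15.5 kcal/mol at ωB97X-D/def2-TZVP.

The reaction energies come in the same order of levels. The step carries a -60.8 kcal/mol reaction energy between the separate, relaxed molecules of the two sides, in electronic energy at B3LYP-D3(BJ)/def2-SVP in the gas phase. Next comes a -63.6 kcal/mol reaction energy between the separate, relaxed molecules of the two sides, in electronic energy at M06-2X/6-311+G(d,p)//B3LYP-D3(BJ)/def2-SVP in the gas phase. The third value is a -67.2 kcal/mol reaction energy between the separate, relaxed molecules of the two sides, in electronic energy at PBE0-D3(BJ)/def2-TZVP//B3LYP-D3(BJ)/def2-SVP in the gas phase. The fourth is a -66.2 kcal/mol reaction energy between the separate, relaxed molecules of the two sides, in electronic energy at ωB97M-V/def2-TZVP//B3LYP-D3(BJ)/def2-SVP in the gas phase. The fifth is a -64.3 kcal/mol reaction energy between the separate, relaxed molecules of the two sides, in electronic energy at ωB97X-D/def2-TZVP//B3LYP-D3(BJ)/def2-SVP in the gas phase.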